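For the step `Fc1ccc(/[N:1]=[CH:3]/[CH:6]=[CH:9]\[CH3:8])cc1>>Fc1ccc([NH:1]/[CH:3]=[CH:6]\[CH:9]=[CH2:8])cc1`, which bonds change, how high is the barrier, and where along the path does the transition state lie?

N1 bears the fluorophenyl ring and is double-bonded to C3, which carries one hydrogen and links to C6. C6 is double-bonded to C9, and C9 bears the methyl carbon C8, one of whose hydrogens is H8. On the right-hand side the former H8 sits on N1, and C8 is a methylene end. Reading the two sides against each other, the H8-N1 bond forms and the H8-C8 bond breaks. In the same step C3-N1 and C9-C6 drop to single bonds, while C6-C3 and C8-C9 rise to double bonds. As drawn, from left to right, this step is a [1,5] sigmatropic shift of hydrogen from a methyl group, cis to the imine carbon and facing the lone pair of nitrogen, to the nitrogen of a 1-azadiene, giving a dienamine.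

From the structures one would expect the barrier to depend on how easily the chain closes around H8 and how readily C8 lets go of it. The forecaster reasoned that the cis chain should bring the methyl group close to nitrogen with little distortion. It reasoned that nitrogen should accept the hydrogen more willingly than a carbon would, and that the fluoroaryl group should help by drawing electron density away. It also expected the breaking of the methyl carbon-hydrogen bond to keep the barrier up. The forecaster reasoned that H8 should move between the two ends of a delocalized chain, with H8-C8 breaking and H8-N1 forming in step. It expected the transition state to lie midway along the path, and it expected a single stage with no plateau.

In what follows, the level is B3LYP-D3(BJ)/def2-SVP in the gas phase, the energies are given in electronic energy and a barrier is counted from the minimum at the reactant end of the path, unless something else is named. Throughout, bond orders are Wiberg bond orders in the IAO basis.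

Where does the transition state lie? 43% of the stretch of the path in which the bonds change lies before the transition state. The atoms to watch there are H8, C8 and N1. 43% into the stretch of the path in which the bonds change, the electronic energy at B3LYP-D3(BJ)/def2-SVP in the gas phase stands at 25.4 kcal/mol above the minimum at the reactant end of the path; H8-N1 is 1.34 Å long (bond order 0.43), H8-C8 is 1.39 Å long (0.45).

The calculation gives the climb to this saddle point as a barrier that comes to 29.3 kcal/mol in electronic energy above the minimum at the reactant end of the path at ωB97M-V/def2-TZVP//B3LYP-D3(BJ)/def2-SVP in the gas phase. Beside it stands a barrier that comes to 25.4 kcal/mol in electronic energy above the minimum at the reactant end of the path at B3LYP-D3(BJ)/def2-SVP in the gas phase. On that height, the blind forecast of 32.0 kcal/mol for the barrier in electronic energy above the minimum at the reactant end of the path at B3LYP-D3(BJ)/def2-SVP in the gas phase lies 6.6 kcal/mol over the calculated value. For the place of the saddle point, the blind forecast that the transition state would be central holds: at the transition state the two forming and breaking bonds stand, on average, at 51% of their change in bond order; under 40% counts as early and over 60% as late, so it is central; the per cent of the stretch measures something else, the place on the way.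

And the sequence of the two bonds? The blind forecast that the two bonds would change together along the path is left without a verdict here. The forecast that the path would run in one stage holds: along the path the bonds change in one stage.

Beyond the saddle point, the bonds to look at are again H8-N1 and H8-C8. 100% into the stretch of the path in which the bonds change, the electronic energy at B3LYP-D3(BJ)/def2-SVP in the gas phase stands at 6.9 kcal/mol above the minimum at the reactant end of the path; H8-N1 is 1.02 Å long (bond order 0.83), H8-C8 is 1.94 Å long (0.05). The path goes on beyond the point at 100% of that stretch: the energy there is still 6.0 kcal/mol above the minimum at the product end of the path. The step as a whole has a 0.9 kcal/mol reaction energy in electronic energy between the minima at the two ends of the path at B3LYP-D3(BJ)/def2-SVP in the gas phase.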